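In `CCC(=O)[N:6]=[S@:1](C)[C:2](C)(C)[CH3:7]>>CCC(=O)[NH:6][S:1]C.C[C:2](C)=[CH2:7]`, sulfur S1 carries a methyl group, a tert-butyl group and the nitrogen N6. N6 bears a propanoyl group. C2, the carbon of the tert-butyl group bound to sulfur, holds two methyl groups beside C7, which is itself a methyl carbon.

As drawn, from left to right, this step is a syn elimination of a sulfilimine over five centres, the nitrogen taking the beta hydrogen, giving an alkene and a sulfenamide.

H7 must pass from C7 to N6, so H7-C7 breaks and H7-N6 forms, while C2-S1 breaks, S1-N6 drops from a double to a single bond and C7-C2 gains double-bond character.

What might be expected from these structures? The forecaster reasoned that the polarised bond between S1 and N6 would make N6 distinctly basic. It expected the two methyl groups on C2 to support the partial positive character building there. The forecaster judged that these features would ease the barrier. The forecaster also reasoned that a strong H7-N6 bond and a new carbon-carbon pi bond would outweigh the bonds given up. It concluded that the reaction would be exothermic on the electronic surface.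

How high is the saddle point? What follows is electronic energy at ωB97M-V/def2-TZVP on geometries from B3LYP-D3(BJ)/def2-SVP in the gas phase, with each barrier counted from the reactant at its lowest located minimum, wherever nothing else is named. The calculation finds a barrier that comes to 32.5 kcal/mol in electronic energy above the reactant at its lowest located minimum at ωB97M-V/def2-TZVP//B3LYP-D3(BJ)/def2-SVP in the gas phase. The blind forecast of 28.0 kcal/mol for the barrier in electronic energy above the reactant at its lowest located minimum at ωB97M-V/def2-TZVP//B3LYP-D3(BJ)/def2-SVP in the gas phase lies 4.5 kcal/mol under the calculated value.

What happens to that number when the energy is no longer the bare electronic one? The zero-point correction brings a barrier that comes to 28.8 kcal/mol in electronic energy with zero-point energy above the reactant at its lowest located minimum at ωB97M-V/def2-TZVP//B3LYP-D3(BJ)/def2-SVP in the gas phase. Enthalpy shows a barrier that comes to 28.8 kcal/mol in enthalpy above the reactant at its lowest located minimum at ωB97M-V/def2-TZVP//B3LYP-D3(BJ)/def2-SVP in the gas phase.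

The free energy of activation is the gap in Gibbs free energy between the saddle point and the reactant, the quantity that stands in the exponent of transition-state theory. For this step the saddle point lies at a barrier that comes to 27.7 kcal/mol in free energy (harmonic, 1 atm) above the reactant at its lowest located minimum at ωB97M-V/def2-TZVP//B3LYP-D3(BJ)/def2-SVP in the gas phase. Seen as a shift, at B3LYP-D3(BJ)/def2-SVP in the gas phase, free energy (harmonic, 1 atm) in place of electronic energy lowers the barrier, counted from the reactant at its lowest located minimum, by 4.8 kcal/mol. The second standard state yields a barrier that comes to 27.7 kcal/mol in free energy (harmonic, 1 M) above the reactant at its lowest located minimum at ωB97M-V/def2-TZVP//B3LYP-D3(BJ)/def2-SVP in the gas phase. With the low modes treated apart, the step has a barrier that comes to 28.3 kcal/mol in free energy (low modes after Grimme, 1 atm) above the reactant at its lowest located minimum at ωB97M-V/def2-TZVP//B3LYP-D3(BJ)/def2-SVP in the gas phase. Its counterpart in the second standard state is a barrier that comes to 28.3 kcal/mol in free energy (low modes after Grimme, 1 M) above the reactant at its lowest located minimum at ωB97M-V/def2-TZVP//B3LYP-D3(BJ)/def2-SVP in the gas phase.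

From where is the climb counted? The step starts from one molecule, and the path has a minimum of its own at the reactant end. The path has a barrier that comes to 32.5 kcal/mol in electronic energy above the minimum at the reactant end of the path at ωB97M-V/def2-TZVP//B3LYP-D3(BJ)/def2-SVP in the gas phase.

Where does the step lead? The path ends with a -5.2 kcal/mol reaction energy in electronic energy between the minima at the two ends of the path at ωB97M-V/def2-TZVP//B3LYP-D3(BJ)/def2-SVP in the gas phase. The same two minima show a -11.7 kcal/mol reaction energy in electronic energy between the minima at the two ends of the path at B3LYP-D3(BJ)/def2-SVP in the gas phase. The separated molecules show a 0.9 kcal/mol reaction energy in electronic energy between the separate, relaxed molecules of the two sides at ωB97M-V/def2-TZVP//B3LYP-D3(BJ)/def2-SVP in the gas phase. The blind forecast of -12.0 kcal/mol for the reaction energy in electronic energy between the separate, relaxed molecules of the two sides at ωB97M-V/def2-TZVP//B3LYP-D3(BJ)/def2-SVP in the gas phase lies 12.9 kcal/mol under the calculated value.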